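Student: In `C/[N+:9]([CH2-:1])=[CH:6]/C#N.CN(C)C(=O)[CH:2]=[CH2:7]>>CN(C)C(=O)[C@H:2]1[C@@H:6](C#N)[N:9](C)[CH2:1][CH2:7]1`, which bonds have to be made and broken, and how far does the barrier of this step depend on the kind of calculation?

Tutor: Two bonds have to be made, C6-C2 and C1-C7, and in the same step C2-C7 and C6-N9 each drop to a single bond. As drawn, from left to right, this step is a 1,3-dipolar cycloaddition of an azomethine ylide to an alkene.

Take the ylide, `C/[N+:9]([CH2-:1])=[CH:6]/C#N`. Its reacting chain of three atoms runs C1, N9, C6. C1 is a methylene end and holds the formal negative charge. N9 holds the formal positive charge and carries a methyl group, and a double bond joins it to C6. C6 bears one hydrogen and a cyano group. The two carbon ends of that chain, C1 and C6, are the atoms that bind the alkene.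

The alkene, `CN(C)C(=O)[CH:2]=[CH2:7]`, has two reacting carbons. C2 bears one hydrogen and the dimethylamide group, attached through its carbonyl carbon. C7 is a methylene end with two hydrogens. The labels pair the four carbons: C6 meets C2, the carbon with the dimethylamide group, and C1 meets C7, joining the two methylene ends.

The product, `CN(C)C(=O)[C@@H:2]1[CH2:7][CH2:1][N:9](C)[C@@H:6]1C#N`, holds every atom of both molecules. What is new in it is a five-membered ring of one nitrogen and four carbons, closed by the two new bonds. N9 is now a neutral amine nitrogen with its methyl group, C1 and C7 are ring methylenes, and C2 and C6 are neighbouring stereocentres, each with one hydrogen and its own group. The saddle point of this step is exo, with the amide carbonyl group s-cis to the reacting C2-C7 double bond.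

Both barriers are electronic energies in the gas phase, counted from the complex of the two partners, on geometries from B3LYP-D3(BJ)/def2-SVP. The two molecules first bind to a complex that lies 14.2 kcal/mol below them at B3LYP-D3(BJ)/def2-SVP; the saddle point lies above that complex and 6.8 kcal/mol below the separated molecules: hence the barriers here count from the complex. Keep basis-set superposition in mind: with a double-zeta basis, partners that sit close use each other's basis functions, so the complex and the saddle point both come out a few kcal/mol too low relative to the separated molecules. This step's barrier is 7.4 kcal/mol at B3LYP-D3(BJ)/def2-SVP and 8.4 kcal/mol at B3LYP-D3(BJ)/def2-TZVP: it moves by +1.0 kcal/mol. Over 308 steps of the class, computed alike, that change has a median of +1.4 kcal/mol; its middle eight tenths run from +0.8 kcal/mol to +1.9 kcal/mol: this step lies inside that span. The barrier at B3LYP-D3(BJ)/def2-SVP with the class's median added came within 0.6 kcal/mol of the barrier at B3LYP-D3(BJ)/def2-TZVP in eight of ten or more of these steps: allow for as much on a next step of the class. On this step itself 7.4 kcal/mol with the median added gives 8.8 kcal/mol, 0.4 kcal/mol from the 8.4 kcal/mol at B3LYP-D3(BJ)/def2-TZVP: within that allowance; taken as it is, the barrier at B3LYP-D3(BJ)/def2-SVP misses that at B3LYP-D3(BJ)/def2-TZVP by 1.0 kcal/mol; this step is one of the 308 steps counted.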